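Any synthetic chemist starts with what is drawn. The ring partner, `CO[C:8]1=[CH:7]CCC[C:1]1=[O:2]`, is a six-membered ring. C7 bears one hydrogen and is double-bonded to C8. C8 carries the methoxy group, and C1, on the other side of C8, is the ketone carbon with O2 on it. The other partner, `C=C[O-:3]`, is two carbons joined by a double bond with O3 on one of them, and the negative charge is drawn on O3.

Written out, the step is `C=C[O-:3].CO[C:8]1=[CH:7]CCC[C:1]1=[O:2]>>C=C[O:3][C@@H:7]1CCC[C:1]([O-:2])=[C:8]1OC`. As drawn, from left to right, this step is a conjugate addition to an unsaturated carbonyl compound. O3-C7 is the new bond. C7-C8 drops to a single bond, C8-C1 rises to a double bond and C1-O2 drops to a single bond. In the drawn product the negative charge sits on O2, and O3 links the vinyl group to C7.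

The forecaster reasoned that the delocalized anion would be a weaker oxygen nucleophile than a simple alkoxide. It reasoned that the methoxy lone pair on C8 would dull the electrophilicity of C7 and raise the barrier. The forecaster argued that losing the enone conjugation would cost energy, and that a new carbon-oxygen sigma bond in place of a carbon-carbon pi bond would pay some back. The forecaster thought the charge would end on an enolate of comparable stability to the starting anion. The small reactant anion was expected to be solvated somewhat better than the larger product anion. The forecaster concluded that the barrier would be moderate, and that the reaction would be close to thermoneutral and slightly downhill.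

Now for the numbers. Barriers are counted from the separated molecules; unless something else is named they are given in electronic energy, in a conductor-like polarizable continuum model of dimethyl sulfoxide, at ωB97M-V/def2-TZVP//B3LYP-D3(BJ)/ma-def2-SVP (with p functions on hydrogen); the geometries were optimised in that medium too. On that footing the calculation arrives at a barrier in electronic energy above the separated molecules at ωB97M-V/def2-TZVP//B3LYP-D3(BJ)/ma-def2-SVP (with p functions on hydrogen) in a conductor-like polarizable continuum model of dimethyl sulfoxide that comes to 9.5 kcal/mol. The blind forecast of 13.0 kcal/mol for the barrier in electronic energy above the separated molecules at ωB97M-V/def2-TZVP//B3LYP-D3(BJ)/ma-def2-SVP (with p functions on hydrogen) in a conductor-like polarizable continuum model of dimethyl sulfoxide came out 3.5 kcal/mol too high.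

Bare electronic energy is only the first way of quoting this saddle point. Zero-point energy comes next, with a barrier in electronic energy with zero-point energy above the separated molecules at ωB97M-V/def2-TZVP//B3LYP-D3(BJ)/ma-def2-SVP (with p functions on hydrogen) in a conductor-like polarizable continuum model of dimethyl sulfoxide that comes to 10.8 kcal/mol. The enthalpy of activation is the heat content of the transition state minus that of the starting molecules: electronic energy plus zero-point and thermal energy. Here the calculation has a barrier in enthalpy above the separated molecules at ωB97M-V/def2-TZVP//B3LYP-D3(BJ)/ma-def2-SVP (with p functions on hydrogen) in a conductor-like polarizable continuum model of dimethyl sulfoxide that comes to 10.5 kcal/mol.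

Free energy comes in four versions, two treatments of the low modes at two standard states. The plain harmonic treatment gives a barrier in free energy (harmonic, 1 atm) above the separated molecules at ωB97M-V/def2-TZVP//B3LYP-D3(BJ)/ma-def2-SVP (with p functions on hydrogen) in a conductor-like polarizable continuum model of dimethyl sulfoxide that comes to 22.1 kcal/mol. Going from electronic energy to free energy (harmonic, 1 atm) at B3LYP-D3(BJ)/ma-def2-SVP (with p functions on hydrogen) in a conductor-like polarizable continuum model of dimethyl sulfoxide raises the barrier, counted from the separated molecules, by 12.6 kcal/mol. The low modes after Grimme give a barrier in free energy (low modes after Grimme, 1 atm) above the separated molecules at ωB97M-V/def2-TZVP//B3LYP-D3(BJ)/ma-def2-SVP (with p functions on hydrogen) in a conductor-like polarizable continuum model of dimethyl sulfoxide that comes to 22.9 kcal/mol. Moving the standard state gives a barrier in free energy (harmonic, 1 M) above the separated molecules at ωB97M-V/def2-TZVP//B3LYP-D3(BJ)/ma-def2-SVP (with p functions on hydrogen) in a conductor-like polarizable continuum model of dimethyl sulfoxide that comes to 20.2 kcal/mol. The Grimme treatment at that same state comes with a barrier in free energy (low modes after Grimme, 1 M) above the separated molecules at ωB97M-V/def2-TZVP//B3LYP-D3(BJ)/ma-def2-SVP (with p functions on hydrogen) in a conductor-like polarizable continuum model of dimethyl sulfoxide that comes to 21.0 kcal/mol.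

From where is all of this counted? So far the zero has been the separated molecules. The two partners also form a complex at the reactant end of the path, and that minimum is a zero of its own. That start carries a barrier in electronic energy above the complex of the two partners at ωB97M-V/def2-TZVP//B3LYP-D3(BJ)/ma-def2-SVP (with p functions on hydrogen) in a conductor-like polarizable continuum model of dimethyl sulfoxide that comes to 10.8 kcal/mol. For free energy the same start has a barrier in free energy (harmonic, 1 M) above the complex of the two partners at ωB97M-V/def2-TZVP//B3LYP-D3(BJ)/ma-def2-SVP (with p functions on hydrogen) in a conductor-like polarizable continuum model of dimethyl sulfoxide that comes to 15.3 kcal/mol.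

One more look at the two zeros is worth having. The barrier in electronic energy at B3LYP-D3(BJ)/ma-def2-SVP (with p functions on hydrogen) in a conductor-like polarizable continuum model of dimethyl sulfoxide counted from the complex of the two partners and that counted from the separated molecules lie 0.3 kcal/mol apart, which counts as about the same. The depth of the complex is no sharp number here: in a double-zeta basis close partners borrow each other's basis functions, and that lowers both the complex and the transition state by a few kcal/mol against the separated molecules.

Where does the step lead? The path ends with a 5.0 kcal/mol reaction energy in electronic energy between the minima at the two ends of the path at ωB97M-V/def2-TZVP//B3LYP-D3(BJ)/ma-def2-SVP (with p functions on hydrogen) in a conductor-like polarizable continuum model of dimethyl sulfoxide. The same two minima show a 7.0 kcal/mol reaction energy in electronic energy between the minima at the two ends of the path at B3LYP-D3(BJ)/ma-def2-SVP (with p functions on hydrogen) in a conductor-like polarizable continuum model of dimethyl sulfoxide. The separate molecules have a 1.5 kcal/mol reaction energy in electronic energy between the separate, relaxed molecules of the two sides at ωB97M-V/def2-TZVP//B3LYP-D3(BJ)/ma-def2-SVP (with p functions on hydrogen) in a conductor-like polarizable continuum model of dimethyl sulfoxide. The blind forecast of -1.0 kcal/mol for the reaction energy in electronic energy between the separate, relaxed molecules of the two sides at ωB97M-V/def2-TZVP//B3LYP-D3(BJ)/ma-def2-SVP (with p functions on hydrogen) in a conductor-like polarizable continuum model of dimethyl sulfoxide came out 2.5 kcal/mol too low.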